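`c1coc([C:9]#[N+:5][N-:6][CH:1]=[CH2:8])n1`

As drawn, the carbon C9 at one end of the reacting chain carries an oxazole ring, joined through the ring carbon that lies between oxygen and nitrogen. The atom at the other end, C8, is a bare methylene end, and its neighbour C1 bears one hydrogen. Between them stand N5, with a formal positive charge, and N6, with a formal negative one. The step is `c1coc([C:9]#[N+:5][N-:6][CH:1]=[CH2:8])n1>>c1coc([C:9]2=[N:5][N:6]=[CH:1][CH2:8]2)n1`.

As drawn, from left to right, this step is a 1,5-electrocyclisation of an N-vinyl nitrile imine.

The product holds a five-membered ring. One bond forms, C9-C8, and none is drawn as breaking. C1-C8 drops to a single bond, and N6-C1 rises to a double bond. C9-N5 is drawn triple on the left and double on the right, while N6-N5 is drawn single on both sides. Several questions are open. How close are the two end carbons at the saddle point? How far has the new bond come, and where do the bonds of the chain stand by then? Does charge gather on either end carbon?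

For the bonding, the charges are IAO charges and the bond orders are of Wiberg's kind, in the IAO basis, at B3LYP-D3(BJ)/def2-SVP. The calculation places C9-C8 at 2.38 Å at the transition state, against C9-C8 at 1.50 Å at the product end of the path. C9-C8 stands at 26% of its change in bond order at the transition state, with a C9-C8 bond order of 0.33. Within the chain, the optimised structure has an N6-C1 bond order of 1.34 and a C1-C8 bond order of 1.57. Toward the ring-bearing end, it has a C9-N5 bond order of 1.92 and an N6-N5 bond order of 1.39.

Now the end carbons themselves. C9 carries a charge of -0.04 e on C9 at the reactant end of the path and a charge of 0.01 e on C9 at the transition state. C8 carries a charge of -0.34 e on C8 at the reactant end of the path and a charge of -0.34 e on C8 at the transition state.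

Where on the path does this structure lie? The path runs in one stage, and this is an early transition state.

How high is the climb to this point? For the answer, what follows is free energy (harmonic, 1 M) at ωB97M-V/def2-TZVP on geometries from B3LYP-D3(BJ)/def2-SVP in the gas phase wherever nothing else is named, with each barrier counted from the reactant at its lowest located minimum. The calculation finds a barrier of 14.0 kcal/mol in free energy (harmonic, 1 M) above the reactant at its lowest located minimum at ωB97M-V/def2-TZVP//B3LYP-D3(BJ)/def2-SVP in the gas phase.

Where does the step end? It closes with a reaction energy of -50.2 kcal/mol in free energy (harmonic, 1 M) between the separate, relaxed molecules of the two sides at ωB97M-V/def2-TZVP//B3LYP-D3(BJ)/def2-SVP in the gas phase.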